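`N#CC[C:9](CC#N)=[C:1]=O.CO[C:3]#[CH:6]`

How much does the barrier of this step change when I change the level of theory?

The bonds to make are C9-C6 and C1-C3, and you can read them off the drawn reaction, `N#CC[C:9](CC#N)=[C:1]=O.CO[C:3]#[CH:6]>>CO[C:3]1=[CH:6][C:9](CC#N)(CC#N)[C:1]1=O`. No bond in that drawing is lost. C9-C1 drops to a single bond. C3-C6 is a triple bond on the left and a double bond on the right. The methoxy group stays on C3, the hydrogen stays on C6, the two cyanomethyl groups stay on C9 and the oxygen stays on C1, and the drawn product carries a ring of four carbon atoms.

As drawn, from left to right, this step is a [2+2] cycloaddition of a ketene with an alkyne to a cyclobutenone.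

The saddle point and the minima on both sides were optimised at B3LYP-D3(BJ)/def2-SVP, and every other level in this answer is a single point on those geometries. Your question splits in two. How high is the saddle point at the geometry's own level? What number does each other level give for the same structures?

Unless something else is named, barriers are counted from the separated molecules and given in electronic energy, in the gas phase, at B3LYP-D3(BJ)/def2-SVP. The optimised saddle point carries a barrier of 15.1 kcal/mol above the separated molecules, in electronic energy at B3LYP-D3(BJ)/def2-SVP in the gas phase.

Now go through the other levels one at a time. Take the two whose names begin like the geometry's own, then the remaining three. The first single point on those structures comes to a barrier of 19.7 kcal/mol above the separated molecules, in electronic energy at B3LYP/6-31G(d)//B3LYP-D3(BJ)/def2-SVP in the gas phase. The second brings a barrier of 18.4 kcal/mol above the separated molecules, in electronic energy at B3LYP-D3(BJ)/def2-TZVP//B3LYP-D3(BJ)/def2-SVP in the gas phase. With the third we reach a barrier of 19.6 kcal/mol above the separated molecules, in electronic energy at M06-2X/6-31G(d)//B3LYP-D3(BJ)/def2-SVP in the gas phase. The fourth single point yields a barrier of 12.5 kcal/mol above the separated molecules, in electronic energy at PBE0-D3(BJ)/def2-SVP//B3LYP-D3(BJ)/def2-SVP in the gas phase. For the fifth, the calculation arrives at a barrier of 22.1 kcal/mol above the separated molecules, in electronic energy at ωB97M-V/def2-TZVP//B3LYP-D3(BJ)/def2-SVP in the gas phase.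

What is the reaction energy at each of these levels? The list opens with a -58.4 kcal/mol reaction energy between the separate, relaxed molecules of the two sides, in electronic energy at B3LYP-D3(BJ)/def2-SVP in the gas phase. Beside it stand a -54.4 kcal/mol reaction energy between the separate, relaxed molecules of the two sides, in electronic energy at B3LYP/6-31G(d)//B3LYP-D3(BJ)/def2-SVP in the gas phase and a -51.9 kcal/mol reaction energy between the separate, relaxed molecules of the two sides, in electronic energy at B3LYP-D3(BJ)/def2-TZVP//B3LYP-D3(BJ)/def2-SVP in the gas phase. Two further single points give a -60.1 kcal/mol reaction energy between the separate, relaxed molecules of the two sides, in electronic energy at M06-2X/6-31G(d)//B3LYP-D3(BJ)/def2-SVP in the gas phase and a -67.6 kcal/mol reaction energy between the separate, relaxed molecules of the two sides, in electronic energy at PBE0-D3(BJ)/def2-SVP//B3LYP-D3(BJ)/def2-SVP in the gas phase. The series closes with a -57.1 kcal/mol reaction energy between the separate, relaxed molecules of the two sides, in electronic energy at ωB97M-V/def2-TZVP//B3LYP-D3(BJ)/def2-SVP in the gas phase.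

That leaves the direct answer to your question. Set each barrier beside the one at the geometry's own level, keeping the same sequence of levels. Taking the first single point, in electronic energy in the gas phase, the change from B3LYP-D3(BJ)/def2-SVP to B3LYP/6-31G(d)//B3LYP-D3(BJ)/def2-SVP raises the barrier, counted from the separated molecules, by 4.6 kcal/mol. Taking the second, in electronic energy in the gas phase, the change from B3LYP-D3(BJ)/def2-SVP to B3LYP-D3(BJ)/def2-TZVP//B3LYP-D3(BJ)/def2-SVP raises the barrier, counted from the separated molecules, by 3.3 kcal/mol. Taking the third, in electronic energy in the gas phase, the change from B3LYP-D3(BJ)/def2-SVP to M06-2X/6-31G(d)//B3LYP-D3(BJ)/def2-SVP raises the barrier, counted from the separated molecules, by 4.5 kcal/mol. Taking the fourth, in electronic energy in the gas phase, the change from B3LYP-D3(BJ)/def2-SVP to PBE0-D3(BJ)/def2-SVP//B3LYP-D3(BJ)/def2-SVP lowers the barrier, counted from the separated molecules, by 2.6 kcal/mol. Taking the fifth, in electronic energy in the gas phase, the change from B3LYP-D3(BJ)/def2-SVP to ωB97M-V/def2-TZVP//B3LYP-D3(BJ)/def2-SVP raises the barrier, counted from the separated molecules, by 7.0 kcal/mol.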